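Two bonds have to break and one has to form in `N#Cc1ccc(N2[CH2:3][CH:9]=[CH:4][CH2:1]2)cc1>>N#Cc1ccc(-n2[cH:3][cH:9][cH:4][cH:1]2)cc1.[H][H]`: H3-C3 and C1-H1 are lost, and H3-H1 is the new bond. Reading the drawing, C3 and C1 are the two ring carbons bonded to the nitrogen, and each gives up one hydrogen. Inside the ring, C9-C4 drops to a single bond, while C3-C9 and C4-C1 each rise to a double bond. The benzene ring with its cyano group stays on the nitrogen, and none of its drawn bonds changes.

As drawn, from left to right, this step is a loss of dihydrogen from a five-membered ring (a 1,4-elimination across the ring).

What has to be known before anyone quotes a height for this step? Which kind of energy is meant, counted from where, and at which level? Does the height stay put when the kind of energy changes? And does it stay put when the level changes, on the very same geometries?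

The terms come before the number: unless something else is named, an energy here is an electronic energy at ωB97M-V/def2-TZVP on geometries from B3LYP-D3(BJ)/def2-SVP in the gas phase and a barrier is counted from the reactant at its lowest located minimum. On those terms the saddle point stands at a 57.8 kcal/mol barrier above the reactant at its lowest located minimum, in electronic energy at ωB97M-V/def2-TZVP//B3LYP-D3(BJ)/def2-SVP in the gas phase.

Is a bare electronic energy the whole story? Zero-point energy is the vibrational energy that a molecule keeps even at absolute zero. Including it, the step has a 52.7 kcal/mol barrier above the reactant at its lowest located minimum, in electronic energy with zero-point energy at ωB97M-V/def2-TZVP//B3LYP-D3(BJ)/def2-SVP in the gas phase. What does enthalpy make of the same saddle point? The calculation places it at a 52.4 kcal/mol barrier above the reactant at its lowest located minimum, in enthalpy at ωB97M-V/def2-TZVP//B3LYP-D3(BJ)/def2-SVP in the gas phase. The next question concerns free energy, and the harmonic treatment answers with a 52.6 kcal/mol barrier above the reactant at its lowest located minimum, in free energy (harmonic, 1 atm) at ωB97M-V/def2-TZVP//B3LYP-D3(BJ)/def2-SVP in the gas phase. Seen from the level of the geometries, going from electronic energy to free energy (harmonic, 1 atm) at B3LYP-D3(BJ)/def2-SVP in the gas phase lowers the barrier, counted from the reactant at its lowest located minimum, by 5.2 kcal/mol.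

Does the handling of the low modes matter? Treated after Grimme, they lead to a 52.7 kcal/mol barrier above the reactant at its lowest located minimum, in free energy (low modes after Grimme, 1 atm) at ωB97M-V/def2-TZVP//B3LYP-D3(BJ)/def2-SVP in the gas phase. And the standard state? Changing it yields a 52.6 kcal/mol barrier above the reactant at its lowest located minimum, in free energy (harmonic, 1 M) at ωB97M-V/def2-TZVP//B3LYP-D3(BJ)/def2-SVP in the gas phase and, with the low modes after Grimme, a 52.7 kcal/mol barrier above the reactant at its lowest located minimum, in free energy (low modes after Grimme, 1 M) at ωB97M-V/def2-TZVP//B3LYP-D3(BJ)/def2-SVP in the gas phase.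

That leaves the level, with the geometries held fixed. Side by side, the barrier in electronic energy above the reactant at its lowest located minimum in the gas phase, always with the saddle point and the minima on both sides as optimised at B3LYP-D3(BJ)/def2-SVP, comes to 56.6 kcal/mol at B3LYP-D3(BJ)/def2-SVP, 60.5 kcal/mol at M06-2X/6-31G(d), 56.3 kcal/mol at PBE0-D3(BJ)/def2-SVP, 60.3 kcal/mol at ωB97X-D/def2-SVP and 57.8 kcal/mol at ωB97M-V/def2-TZVP. Each of these needs checking against the level of the geometries. For the first comparison, going from B3LYP-D3(BJ)/def2-SVP to M06-2X/6-31G(d)//B3LYP-D3(BJ)/def2-SVP, in electronic energy in the gas phase, raises the barrier, counted from the reactant at its lowest located minimum, by 3.9 kcal/mol. For the second, going from B3LYP-D3(BJ)/def2-SVP to ωB97X-D/def2-SVP//B3LYP-D3(BJ)/def2-SVP, in electronic energy in the gas phase, raises the barrier, counted from the reactant at its lowest located minimum, by 3.7 kcal/mol. For the third, going from B3LYP-D3(BJ)/def2-SVP to PBE0-D3(BJ)/def2-SVP//B3LYP-D3(BJ)/def2-SVP, in electronic energy in the gas phase, moves the barrier, counted from the reactant at its lowest located minimum, by 0.3 kcal/mol: the two values count as about the same.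

Where does the climb lead, once the hydrogen molecule has left the ring?

The step has a reaction energy that comes to 12.3 kcal/mol between the minima at the two ends of the path, in electronic energy at B3LYP-D3(BJ)/def2-SVP in the gas phase.

It also has a reaction energy that comes to 12.4 kcal/mol between the minima at the two ends of the path, in electronic energy at ωB97M-V/def2-TZVP//B3LYP-D3(BJ)/def2-SVP in the gas phase.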